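At the reactant end of the path I have two molecules in front of me, and each still carries the bonds drawn on the left of this scheme: `C[C:2]#[N+:7][S-:4].C[C:6](C)=[CH:3]C=O>>C[C:2]1=[N:7][S:4][C@H:3](C=O)[C:6]1(C)C`. The step drawn here, read from left to right, is a 1,3-dipolar cycloaddition of a nitrile sulfide to an alkene.

Take the nitrile sulfide. A methyl group stands on C2, C2 is triple-bonded to N7, and N7 carries S4. N7 has the formal plus charge and S4 the formal minus charge. Now the alkene. Two methyl groups stand on C6, C6 is double-bonded to C3, and C3 carries one hydrogen and the aldehyde group.

Then read across the arrow. The product is drawn with a five-membered ring and no formal charges. Walk round that ring: C2, N7, S4, C3, C6, and back to C2. Two bonds have to form, C2-C6 and S4-C3. The carbon of the nitrile sulfide ends up joined to the carbon with the two methyl groups, and the sulfur ends up joined to the carbon with the aldehyde group. C6-C3 drops to a single bond. C2-N7, drawn triple on the left, is drawn double on the right. The three methyl groups and the aldehyde group are drawn the same on both sides.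

Anyone planning to make this ring has some plain questions. How high is the climb from the two partners? Where on the path does the transition state lie? Where along the way does each new bond make its change? Is the path one climb or several?

Numbers need a baseline. Barriers are counted from the complex of the two partners; unless something else is named they are given in electronic energy, in the gas phase, at B3LYP-D3(BJ)/def2-SVP. Bond orders are Wiberg bond orders in the IAO basis.

Look at the two gaps that have to close, C2 to C6 and S4 to C3. At 24% of the stretch of the path in which the bonds change the electronic energy at B3LYP-D3(BJ)/def2-SVP in the gas phase is 13.9 kcal/mol above the complex of the two partners, with C2-C6 at 2.32 Å (bond order 0.21), S4-C3 at 2.80 Å (0.15).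

Next to look at is the top of the climb. The calculation gives a barrier in electronic energy above the complex of the two partners at B3LYP-D3(BJ)/def2-SVP in the gas phase that comes to 14.7 kcal/mol. Beside it stands a barrier in electronic energy above the complex of the two partners at ωB97M-V/def2-TZVP//B3LYP-D3(BJ)/def2-SVP in the gas phase that comes to 18.5 kcal/mol.

Where does that top lie? The transition state comes at 33% of the stretch of the path in which the bonds change, and judged by how far the bond changes have come, the transition state is early.

Now the two new bonds, each taken on its own. C2-C6 reaches half of its change at 42% of the stretch of the path in which the bonds change. For the sulfur end of the alkene's new link, S4-C3 reaches half of its change at 54% of that stretch.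

And the number of climbs? The path has a single stage.

Now back to the same two gaps, on the far side of the top. At 97% of the stretch of the path in which the bonds change the electronic energy at B3LYP-D3(BJ)/def2-SVP in the gas phase is 17.0 kcal/mol below the complex of the two partners, with C2-C6 at 1.55 Å (bond order 0.94), S4-C3 at 2.11 Å (0.81). At 97% of that stretch the path is not yet at its end: the energy there lies 10.4 kcal/mol above the minimum at the product end of the path. The calculation closes on a reaction energy in electronic energy between the minima at the two ends of the path at B3LYP-D3(BJ)/def2-SVP in the gas phase that comes to -27.4 kcal/mol. On the same geometries the more reliable ωB97M-V/def2-TZVP gives this step a reaction energy of -37.9 kcal/mol.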